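`CO[C:8]1=[C:3](C2CCC2)[CH2:7][O:1][C:9](=O)[CH2:5]1`

I start with the ring as drawn: six atoms, C8, C3, C7, O1, C9 and C5. A methoxy group sits on C8 and a cyclobutyl group sits on C3, and these two carbons share the ring double bond. C7 is a methylene joined to O1. C9 is the carbonyl carbon, and the methylene C5 links it to C8.

I write the step out: `CO[C:8]1=[C:3](C2CCC2)[CH2:7][O:1][C:9](=O)[CH2:5]1>>CO[C:8]([C:3](C1CCC1)=[CH2:7])=[CH2:5].O=[C:9]=[O:1]`.

The step drawn here, read from left to right, is a retro-hetero-Diels-Alder loss of carbon dioxide from a 3,6-dihydro-2-pyranone to a diene.

Now the bookkeeping. C5-C9 breaks. C7-O1 breaks. C5-C8 rises to a double bond. C3-C7 rises to a double bond. C8-C3 drops to a single bond. O1-C9 rises to a double bond, and carbon dioxide leaves.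

How high is the saddle point of this step? Does its height stay put when I change the kind of energy, or the place where the count starts?

I fix the convention before I quote anything. Unless something else is named, an energy here is an electronic energy at ωB97M-V/def2-TZVP on geometries from B3LYP-D3(BJ)/def2-SVP in the gas phase, and a barrier is counted from the reactant at its lowest located minimum.

The bare figure comes first: the calculation gives a barrier of 33.2 kcal/mol in electronic energy above the reactant at its lowest located minimum at ωB97M-V/def2-TZVP//B3LYP-D3(BJ)/def2-SVP in the gas phase.

Now I add the vibrations. Zero-point energy is the vibrational energy that a molecule keeps even at absolute zero. With that term I have a barrier of 31.6 kcal/mol in electronic energy with zero-point energy above the reactant at its lowest located minimum at ωB97M-V/def2-TZVP//B3LYP-D3(BJ)/def2-SVP in the gas phase. As a shift, going from electronic energy to electronic energy with zero-point energy at B3LYP-D3(BJ)/def2-SVP in the gas phase lowers the barrier, counted from the reactant at its lowest located minimum, by 1.7 kcal/mol.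

I take the next term. I write down a barrier of 31.3 kcal/mol in enthalpy above the reactant at its lowest located minimum at ωB97M-V/def2-TZVP//B3LYP-D3(BJ)/def2-SVP in the gas phase. Counted as a shift, going from electronic energy to enthalpy at B3LYP-D3(BJ)/def2-SVP in the gas phase lowers the barrier, counted from the reactant at its lowest located minimum, by 1.9 kcal/mol.

I go one rung further. I note a barrier of 32.1 kcal/mol in free energy (harmonic, 1 atm) above the reactant at its lowest located minimum at ωB97M-V/def2-TZVP//B3LYP-D3(BJ)/def2-SVP in the gas phase. Here going from electronic energy to free energy (harmonic, 1 atm) at B3LYP-D3(BJ)/def2-SVP in the gas phase lowers the barrier, counted from the reactant at its lowest located minimum, by 1.1 kcal/mol.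

I change the treatment of the low modes. That step brings me to a barrier of 31.9 kcal/mol in free energy (low modes after Grimme, 1 atm) above the reactant at its lowest located minimum at ωB97M-V/def2-TZVP//B3LYP-D3(BJ)/def2-SVP in the gas phase. As a shift, going from electronic energy to free energy (low modes after Grimme, 1 atm) at B3LYP-D3(BJ)/def2-SVP in the gas phase lowers the barrier, counted from the reactant at its lowest located minimum, by 1.3 kcal/mol.

The standard state is the last switch on this list. The harmonic treatment now comes to a barrier of 32.1 kcal/mol in free energy (harmonic, 1 M) above the reactant at its lowest located minimum at ωB97M-V/def2-TZVP//B3LYP-D3(BJ)/def2-SVP in the gas phase. The low-mode treatment comes to a barrier of 31.9 kcal/mol in free energy (low modes after Grimme, 1 M) above the reactant at its lowest located minimum at ωB97M-V/def2-TZVP//B3LYP-D3(BJ)/def2-SVP in the gas phase.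

Where does the count start? A second starting point is the minimum where the path begins. From there I have a barrier of 33.2 kcal/mol in electronic energy above the minimum at the reactant end of the path at ωB97M-V/def2-TZVP//B3LYP-D3(BJ)/def2-SVP in the gas phase.

Where does the step lead?

The step shows a -5.0 kcal/mol reaction energy in electronic energy between the minima at the two ends of the path at B3LYP-D3(BJ)/def2-SVP in the gas phase.

It has a -4.9 kcal/mol reaction energy in electronic energy between the minima at the two ends of the path at ωB97M-V/def2-TZVP//B3LYP-D3(BJ)/def2-SVP in the gas phase.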